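`CO[C:4](=[CH2:7])[O:8][CH2:2][C:6](C(=O)N(C)C)=[CH2:5]>>CO[C:4]([CH2:7][CH2:5][C:6](C(=O)N(C)C)=[CH2:2])=[O:8]`

`CO[C:4]([O:8][CH2:2][C:6](CC(C)C)=[CH2:5])=[CH2:7]>>CO[C:4](=[O:8])[CH2:7][CH2:5][C:6](CC(C)C)=[CH2:2]`

The two reactions shown share their class: either one, taken from left to right as drawn, is a Claisen-type [3,3]-sigmatropic rearrangement of an allyl vinyl or allyl aryl ether, sulfide or amine.

One group separates the two reactants: C6 carries a dimethylcarbamoyl group in the dimethylcarbamoyl member and an isobutyl group in the isobutyl member. On the left-hand side of each reaction stands an open-chain ether. C4 is a vinyl carbon bearing a methoxy group and joined by its double bond to the terminal methylene C7. Through O8 it is tied to the methylene C2, and C2 is bonded to C6, which holds the terminal methylene C5 by a double bond. On the right-hand side stands a methyl ester: C4 is the carbonyl carbon, O8 its carbonyl oxygen, and a two-carbon chain, C7 and C5, runs from C4 to C6, where C2 is now the terminal methylene. C7-C5 forms and O8-C2 breaks. C4-O8 rises to a double bond, and so does C2-C6. C7-C4 drops to a single bond, and so does C6-C5. On both sides the changed group stands directly on C6, an atom whose bonds change.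

Reaction energies are ranked with their signs, the more negative being the lower, and not ranked at 1.0 kcal/mol or less apart; a reaction energy is, for both members, the difference between the reactant and the product, each at its lowest located minimum, left-hand side subtracted from right-hand side; neither the kind of energy nor the medium changes: each number is an electronic reaction energy in the gas phase; at neither level is a structure relaxed again: reactants and products stand as optimised at B3LYP-D3(BJ)/def2-SVP.

At M06-2X/def2-TZVP the dimethylcarbamoyl member shows a reaction energy of -36.4 kcal/mol, the isobutyl member one of -33.8 kcal/mol, so that the dimethylcarbamoyl member lies 2.6 kcal/mol lower.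

The dimethylcarbamoyl member's reaction energy at ωB97M-V/def2-TZVP amounts to -39.1 kcal/mol, the isobutyl member's to -36.5 kcal/mol; the two differ by 2.6 kcal/mol, with the dimethylcarbamoyl member the lower.

Subtracting the dimethylcarbamoyl member's reaction energy from the isobutyl member's gives the energy of a formal exchange: the isobutyl member's reaction forwards, the dimethylcarbamoyl member's backwards.

Between M06-2X/def2-TZVP and ωB97M-V/def2-TZVP the shifts in reaction energy are -2.7 kcal/mol for the dimethylcarbamoyl member, -2.7 kcal/mol for the isobutyl member: the difference stays at +2.6 kcal/mol, the same to the tenth.

Within the class (1,459 counted pairs from 1,490 reactions), one reaction energy shifts by 2.6 kcal/mol and a pair's difference by 0.3 kcal/mol (median sizes); in eight pairs out of ten the difference changes by 0.5 kcal/mol at most; a lower member can be named at M06-2X/def2-TZVP in 1,037 pairs: at ωB97M-V/def2-TZVP the same member is lower in 982, the other in none, and the call is too close in 55; this pair is part of that count.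

For one more pair from the class, the difference at ωB97M-V/def2-TZVP can be put equal to the one at M06-2X/def2-TZVP, a rule that is off by 0.5 kcal/mol or less eight times out of ten; the ranking is kept in 982 of 1,037 ranked pairs; for a single reaction energy the median shift is 2.6 kcal/mol, two times the difference's 0.3 kcal/mol or more; the counts compare one setting with the other and give no verdict on either level.

In this pair the difference is the same to the tenth at both settings, within the rule's 0.5 kcal/mol; at M06-2X/def2-TZVP as at ωB97M-V/def2-TZVP, the lower reaction energy belongs to the dimethylcarbamoyl member.

How often such an estimate holds was counted on some computed cases of the class; for further cases it may hold less often.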